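The forecaster had the two drawn structures, the list of bonds that change, and the level and medium of the calculation to come. It had no energy, no length and no bond order. The starting material is `[H]/N=[c:2]1\[c:4](O)[cH:1][nH][n:7]1C`, a five-membered ring with two neighbouring nitrogens. One nitrogen, N7, carries a methyl group. Next to N7 stands C2 with its exocyclic imine, then C4 with a hydroxyl group, then C1 with one hydrogen, and then the ring nitrogen that bears a hydrogen. In the product, `[H]/N=[C:2]1\[C-:4](O)[C@@H:1]2N[N@+:7]12C`, the bond N7-C1 forms across the ring. As drawn, no bond breaks. N7 ends with a positive formal charge and C4 with a negative one. The new bond closes a small ring of N7, C1 and the second nitrogen inside the old one.

From that alone, the forecaster reasoned that everything in this step costs energy. It reasoned that the cyclic delocalisation of the starting ring would be given up entirely. It thought that a small ring would have to be built and that opposite charges would have to be pulled apart with nothing around them to soften the separation. The hydroxyl group and the imine carbon were expected to give the negative charge at C4 only weak support. The forecaster concluded that the barrier should be of the size needed to break a strong bond. The forecaster argued that such a costly step should have a transition state that looks like the product, with the ring already reshaped. It pictured the new bond at a length that should lie closer to its final value than to the starting separation across the ring.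

Now to the optimised saddle point, where the reacting atoms form a ring of three. The vibrational analysis shows a single imaginary frequency of 669i cm-1, and the path has a single stage. The geometry there has N7-C1 at 1.68 Å at the transition state, to be set beside N7-C1 at 1.45 Å at the product end of the path. On this distance, the blind forecast of 1.75 Å for N7-C1 at the transition state was 0.07 Å too long, which counts as a hit.

How far have the bonds come at that point? A word on definitions: the bond orders are of Wiberg's kind, in the IAO basis and the charges are IAO charges, at B3LYP-D3(BJ)/def2-SVP. The analysis finds N7-C1 with a bond order of 0.59 at the transition state, and the two ring bonds that give way appear as C4-C1 with a bond order of 1.20 and N7-C2 with a bond order of 0.83. In terms of progress, N7-C1 has made 64% of its change in bond order. The carbon end of the new bond starts as C1 with a charge of -0.11 e at the reactant end of the path and becomes C1 with a charge of 0.10 e at the transition state. The nitrogen end goes from N7 with a charge of -0.09 e at the reactant end of the path to N7 with a charge of -0.03 e at the transition state. As to where the saddle point lies along the path, the blind forecast that the transition state would be late holds: this is a late transition state.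

That leaves the energies, and for them a convention is needed: what follows is electronic energy at ωB97M-V/def2-TZVP on geometries from B3LYP-D3(BJ)/def2-SVP in the gas phase wherever nothing else is named, with each barrier counted from the minimum at the reactant end of the path. The bicyclic product comes out with a reaction energy of 87.2 kcal/mol in electronic energy between the minima at the two ends of the path at ωB97M-V/def2-TZVP//B3LYP-D3(BJ)/def2-SVP in the gas phase. For the climb itself, the method used for the geometries yields a 100.8 kcal/mol barrier in electronic energy above the minimum at the reactant end of the path at B3LYP-D3(BJ)/def2-SVP in the gas phase. A second functional on the same geometries returns a 98.2 kcal/mol barrier in electronic energy above the minimum at the reactant end of the path at M06-2X/def2-TZVP//B3LYP-D3(BJ)/def2-SVP in the gas phase. The third functional has a 97.6 kcal/mol barrier in electronic energy above the minimum at the reactant end of the path at ωB97M-V/def2-TZVP//B3LYP-D3(BJ)/def2-SVP in the gas phase. The blind forecast of 72.0 kcal/mol for the barrier in electronic energy above the minimum at the reactant end of the path at ωB97M-V/def2-TZVP//B3LYP-D3(BJ)/def2-SVP in the gas phase was 25.6 kcal/mol too low.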